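Let's start with what we can read off the board. In `Br[C:3]([CH:8]=[CH2:9])=[CH2:4]` the bromine sits on C3, and C3 carries the methylene end C4 on one side and C8 on the other, with C9 as the far end. In `C[C:2](C=O)=[CH2:1]` C2 carries a methyl group and a formyl group, and C1 is its methylene partner. We write the whole step as drawn: `Br[C:3]([CH:8]=[CH2:9])=[CH2:4].C[C:2](C=O)=[CH2:1]>>C[C@:2]1(C=O)[CH2:4][C:3](Br)=[CH:8][CH2:9][CH2:1]1`.

As drawn, from left to right, this step is a Diels-Alder reaction.

Two bonds form, C9-C1 and C4-C2. C3-C4, C9-C8 and C1-C2 each drop to a single bond, and C8-C3 rises to a double bond. The transition state we follow is exo, with formyl as the reference group, and s-cis, and its reacting atoms form a ring of six.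

What might we say from the structures alone? The forecaster reasoned that the conjugated aldehyde group would lower the empty orbital of the dienophile. It thought the bromine would be mildly withdrawing, and it expected only a moderate electronic match. The forecaster reasoned that forming a bond to C2 would raise the barrier, because C2 bears both the methyl group and the aldehyde group. The forecaster argued that two pi bonds would become two sigma bonds in a new ring, and it expected an exothermic step.

Now we fix our terms: energies are given in electronic energy at ωB97M-V/def2-TZVP//B3LYP-D3(BJ)/def2-SVP in the gas phase and a barrier is counted from the separated molecules, unless something else is named.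

The climb from the separated molecules comes out as a barrier of 19.7 kcal/mol in electronic energy above the separated molecules at ωB97M-V/def2-TZVP//B3LYP-D3(BJ)/def2-SVP in the gas phase.

The blind forecast of 22.0 kcal/mol for the barrier in electronic energy above the separated molecules at ωB97M-V/def2-TZVP//B3LYP-D3(BJ)/def2-SVP in the gas phase lies 2.3 kcal/mol over the calculated value.

But where do we start the count? Starting from the complex, we read a barrier of 20.2 kcal/mol in electronic energy above the complex of the two partners at ωB97M-V/def2-TZVP//B3LYP-D3(BJ)/def2-SVP in the gas phase. Let's ask the same question at the level of the geometries. Counted from the complex of the two partners the barrier in electronic energy at B3LYP-D3(BJ)/def2-SVP in the gas phase is 2.2 kcal/mol higher than counted from the separated molecules. One caution: in a basis of this size each partner borrows the other's basis functions once the two are close, which lowers the complex and the transition state by a few kcal/mol against the separated molecules (basis-set superposition).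

Next we keep the geometries and vary the method. On the geometries optimised at B3LYP-D3(BJ)/def2-SVP, the saddle point's and those of the minima on both sides, the barrier in electronic energy above the separated molecules in the gas phase comes to 12.3 kcal/mol at B3LYP-D3(BJ)/def2-SVP, 11.4 kcal/mol at B3LYP-D3(BJ)/6-31G(d), 16.2 kcal/mol at ωB97X-D/def2-SVP and 19.7 kcal/mol at ωB97M-V/def2-TZVP. We take the geometry's own level as our reference for the shifts. With B3LYP-D3(BJ)/def2-SVP as the reference, B3LYP-D3(BJ)/6-31G(d)//B3LYP-D3(BJ)/def2-SVP moves the barrier, counted from the separated molecules, by no more than 0.9 kcal/mol, in electronic energy in the gas phase: the two values count as about the same. With B3LYP-D3(BJ)/def2-SVP as the reference, ωB97X-D/def2-SVP//B3LYP-D3(BJ)/def2-SVP gives a barrier, counted from the separated molecules, that is 3.9 kcal/mol higher, in electronic energy in the gas phase.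

We add the continuum models last, one medium at a time. The barrier, counted from the separated molecules, moves by 0.3 kcal/mol on the way from the gas phase into a conductor-like polarizable continuum model of acetonitrile, at B3LYP-D3(BJ)/def2-SVP, in electronic energy: the two values count as about the same, and the barrier, counted from the separated molecules, moves by 0.4 kcal/mol on the way from the gas phase into the SMD (solvation model based on density) continuum model of acetonitrile, at B3LYP-D3(BJ)/def2-SVP, in electronic energy: the two values count as about the same. The barrier, counted from the separated molecules, moves by 0.2 kcal/mol on the way from the gas phase into a conductor-like polarizable continuum model of toluene, at B3LYP-D3(BJ)/def2-SVP, in electronic energy: the two values count as about the same, and the barrier, counted from the separated molecules, moves by 0.2 kcal/mol on the way from the gas phase into the SMD (solvation model based on density) continuum model of toluene, at B3LYP-D3(BJ)/def2-SVP, in electronic energy: the two values count as about the same.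

Where does the step lead? The path ends with a reaction energy that comes to -35.2 kcal/mol in electronic energy between the minima at the two ends of the path at B3LYP-D3(BJ)/def2-SVP in the gas phase. The same minima give a reaction energy that comes to -38.4 kcal/mol in electronic energy between the minima at the two ends of the path at ωB97M-V/def2-TZVP//B3LYP-D3(BJ)/def2-SVP in the gas phase. The two sides show a reaction energy that comes to -44.8 kcal/mol in electronic energy between the separate, relaxed molecules of the two sides at ωB97M-V/def2-TZVP//B3LYP-D3(BJ)/def2-SVP in the gas phase.

The blind forecast of -40.0 kcal/mol for the reaction energy in electronic energy between the separate, relaxed molecules of the two sides at ωB97M-V/def2-TZVP//B3LYP-D3(BJ)/def2-SVP in the gas phase lies 4.8 kcal/mol over the calculated value.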